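In `C/[CH:9]=[CH:7]/[CH:2]=[CH:5]/CO.N#C[C:6]#[C:4]C#N>>C[C@H:9]1[CH:7]=[CH:2][C@@H:5](CO)[C:4](C#N)=[C:6]1C#N`, a methyl group sits on C9 and a hydroxymethyl group on C5, the two ends of the chain C9, C7, C2, C5, while each of the carbons C6 and C4 carries a cyano group. As drawn, C9-C6 and C5-C4 form and close a six-membered ring. C7-C2 rises to a double bond, and C9-C7 and C2-C5 drop to single bonds. The triple bond between C6 and C4 appears as a double bond in the product, with both cyano groups still on it.

As drawn, from left to right, this step is a Diels-Alder reaction with an alkyne as the dienophile.

The forecaster reasoned that the cyano groups should set the lowest unoccupied orbital of the alkyne low and that this orbital should pair well with the alkyl-substituted diene. From the structures one would expect that pairing to ease the barrier against an unactivated alkyne. The forecaster judged that the small groups on C9 and C5 should help that pairing a little. It expected the two substituted diene ends to push the barrier up somewhat. For the energy of the whole step, the forecaster argued that turning two pi bonds into two sigma bonds should make the step strongly downhill. It expected an alkyne to run further downhill than an alkene would. The forecaster thought that the cyano groups on the new double bond should keep some stabilisation.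

The question is then how high the barrier stands, and from where it is counted. The setting, unless another is named: electronic energy, ωB97M-V/def2-TZVP//B3LYP-D3(BJ)/def2-SVP, the gas phase, with a barrier measured from the separated molecules. The calculation arrives at an 11.3 kcal/mol barrier at ωB97M-V/def2-TZVP//B3LYP-D3(BJ)/def2-SVP in the gas phase, in electronic energy, above the separated molecules. On the height of that climb: the blind forecast of 18.0 kcal/mol for the barrier in electronic energy above the separated molecules at ωB97M-V/def2-TZVP//B3LYP-D3(BJ)/def2-SVP in the gas phase lies 6.7 kcal/mol over the calculated value.

The reactant end of the path offers a second starting point, and there the climb comes to a 14.8 kcal/mol barrier at ωB97M-V/def2-TZVP//B3LYP-D3(BJ)/def2-SVP in the gas phase, in electronic energy, above the complex of the two partners. The distance between the two zeros can also be read at the level of the geometries. Counted from the complex of the two partners the barrier in electronic energy at B3LYP-D3(BJ)/def2-SVP in the gas phase is 7.1 kcal/mol higher than counted from the separated molecules. One caution: in a basis of this size each partner borrows the other's basis functions once the two are close, which lowers the complex and the transition state by a few kcal/mol against the separated molecules (basis-set superposition).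

Now the structures stay fixed and only the method that evaluates their energies changes. With the saddle point and the minima on both sides kept as optimised at B3LYP-D3(BJ)/def2-SVP, the barrier in electronic energy above the separated molecules in the gas phase comes to 5.6 kcal/mol at B3LYP-D3(BJ)/def2-SVP, 15.7 kcal/mol at B3LYP/6-31G(d), 10.1 kcal/mol at ωB97X-D/def2-SVP and 11.3 kcal/mol at ωB97M-V/def2-TZVP. Two of these values can also be read as shifts from the level that produced the geometries. Set against B3LYP-D3(BJ)/def2-SVP, B3LYP/6-31G(d)//B3LYP-D3(BJ)/def2-SVP raises the barrier, counted from the separated molecules, by 10.1 kcal/mol; both barriers are in electronic energy in the gas phase. Set against B3LYP-D3(BJ)/def2-SVP, ωB97X-D/def2-SVP//B3LYP-D3(BJ)/def2-SVP raises the barrier, counted from the separated molecules, by 4.5 kcal/mol; both barriers are in electronic energy in the gas phase.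

One more variation closes the account of the barrier. Going from the gas phase to a conductor-like polarizable continuum model of acetonitrile at B3LYP-D3(BJ)/def2-SVP, in electronic energy, moves the barrier, counted from the separated molecules, by 0.4 kcal/mol: the two values count as about the same, and going from the gas phase to the SMD (solvation model based on density) continuum model of acetonitrile at B3LYP-D3(BJ)/def2-SVP, in electronic energy, moves the barrier, counted from the separated molecules, by 0.1 kcal/mol: the two values count as about the same. A second pair of values comes from the same comparison. Going from the gas phase to a conductor-like polarizable continuum model of toluene at B3LYP-D3(BJ)/def2-SVP, in electronic energy, moves the barrier, counted from the separated molecules, by 0.1 kcal/mol: the two values count as about the same, and going from the gas phase to the SMD (solvation model based on density) continuum model of toluene at B3LYP-D3(BJ)/def2-SVP, in electronic energy, moves the barrier, counted from the separated molecules, by 0.8 kcal/mol: the two values count as about the same.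

The step leads to the ring product. The path ends with a reaction energy of -66.5 kcal/mol at ωB97M-V/def2-TZVP//B3LYP-D3(BJ)/def2-SVP in the gas phase, in electronic energy, between the minima at the two ends of the path. The same path shows a reaction energy of -58.2 kcal/mol at B3LYP-D3(BJ)/def2-SVP in the gas phase, in electronic energy, between the minima at the two ends of the path. The two sides have a reaction energy of -70.6 kcal/mol at ωB97M-V/def2-TZVP//B3LYP-D3(BJ)/def2-SVP in the gas phase, in electronic energy, between the separate, relaxed molecules of the two sides. The blind forecast of -40.0 kcal/mol for the reaction energy in electronic energy between the separate, relaxed molecules of the two sides at ωB97M-V/def2-TZVP//B3LYP-D3(BJ)/def2-SVP in the gas phase lies 30.6 kcal/mol over the calculated value.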